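What barrier does this step have in two kinds of calculation, and what do I allow for on a next step of its class?

Good question, and we can take it slowly, starting from the drawing and the groups that sit on its reacting atoms: `C[C:9]#[N+:2][CH2-:5].C[C:4]#[C:8]c1cccc(C#N)c1>>C[C:9]1=[N:2][CH2:5][C:8](c2cccc(C#N)c2)=[C:4]1C`.

The step drawn here, read from left to right, is a 1,3-dipolar cycloaddition of a nitrile ylide to an alkyne.

Let us go through the two molecules one at a time. In the nitrile ylide, C9 carries a methyl group and is triply bonded to N2, which bears the formal positive charge. N2 is also bonded to C5, a methylene end that bears the formal negative charge. In the alkyne, the triple bond runs between C4 and C8. C4 carries a methyl group, and C8 carries a benzene ring with a cyano group at the meta position.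

Now for the bonds. Two bonds form: C9-C4 joins the two carbons that carry methyl groups, and C5-C8 joins the methylene end to the alkyne carbon that carries the aryl ring. The triple bond C4-C8 drops to a double bond.

What is new in the product is a five-membered ring of C9, N2, C5, C8 and C4, and the formal charges are gone. C9 now bears a double bond to N2, C5 is a ring methylene group, and C8 and C4 share the ring's carbon-carbon double bond.

Electronic energies in the gas phase, barriers from the separated molecules; both levels on geometries from B3LYP-D3(BJ)/def2-SVP.

5.2 kcal/mol at B3LYP-D3(BJ)/def2-SVP, 8.5 kcal/mol at ωB97M-V/def2-TZVP: this step's barrier moves by +3.3 kcal/mol between the two.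

Over 143 steps of the class, computed alike, that change has a median of +2.8 kcal/mol; its middle eight tenths run from +2.2 kcal/mol to +3.5 kcal/mol: this step lies inside that span.

The barrier at ωB97M-V/def2-TZVP of a next step computed alike is estimated by its barrier at B3LYP-D3(BJ)/def2-SVP with the class's median added, give or take 0.7 kcal/mol: eight of ten or more of the counted steps lay inside.

Taken as it is, this step's barrier at B3LYP-D3(BJ)/def2-SVP misses the one at ωB97M-V/def2-TZVP by 3.3 kcal/mol; with the median added the sum reads 8.0 kcal/mol and misses by 0.5 kcal/mol: within the allowance.

The 143 steps counted include this step.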